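Start with what sits on and next to the reacting atoms in this reaction: `N#CC[N:3]=[N+:2]=[N-:6].CS[C:9]#[CH:7]>>CS[c:9]1[n:6][n:2][n:3](CC#N)[cH:7]1`. As drawn, from left to right, this step is a 1,3-dipolar cycloaddition of an azide to an alkyne.

Take the azide, `N#CC[N:3]=[N+:2]=[N-:6]`, from left to right. What does its chain look like? You see three nitrogens in a row: N3, N2 and N6. N2 carries a formal plus charge and N6 a formal minus charge. N3 is the one nitrogen with a substituent, a methylene carbon, and that methylene carbon bears a cyano group. N6, at the open end of the chain, is bonded to N2 alone.

Now the alkyne, `CS[C:9]#[CH:7]`. What stands at each end of its triple bond? C9 bears a sulfur atom, and the sulfur bears a methyl group. C7 bears a hydrogen atom. The two ends of the triple bond differ, and so do the two ends of the azide.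

Which atom meets which? The labels tell you. The new bond N3-C7 joins the substituted nitrogen to the carbon with the hydrogen, and the new bond N6-C9 joins the open-ended nitrogen to the carbon with the sulfur. Two bonds form, and none breaks.

The product, `CS[c:9]1[cH:7][n:3](CC#N)[n:2][n:6]1`, holds a new five-membered ring of three nitrogens and two carbons: N3 bears the methylene carbon, C9 the sulfur and C7 the hydrogen, and the triple bond of the alkyne is now the ring bond C7-C9.

The geometries come from B3LYP-D3(BJ)/def2-SVP; the barriers, electronic energies in the gas phase, count from the separated molecules. +5.4 kcal/mol: by so much this step's barrier moves from B3LYP-D3(BJ)/def2-SVP, 12.4 kcal/mol, to ωB97M-V/def2-TZVP, 17.8 kcal/mol. Its class, 125 steps computed alike, has a median of +5.8 kcal/mol for that change, with eight of ten from +5.1 kcal/mol to +6.7 kcal/mol: this step lies inside that span. The barrier at B3LYP-D3(BJ)/def2-SVP with the class's median added came within 0.9 kcal/mol of the barrier at ωB97M-V/def2-TZVP in eight of ten or more of these steps: allow for as much on a next step of the class. For this step the sum is 18.2 kcal/mol and the barrier at ωB97M-V/def2-TZVP 17.8 kcal/mol: 0.4 kcal/mol apart, within the allowance.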